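Look first at what hangs on the reacting atoms. The nitrile oxide `CC(C)[C:9]#[N+:7][O-:1]` has an isopropyl group on its carbon, C9, and that carbon is joined through N7 to the oxygen, O1. The alkene `[CH2:6]=[C:3](C)Br` has two different ends: C3 bears a methyl group and a bromine, and C6 is a bare methylene with two hydrogens. Each end of the nitrile oxide can reach each end of the alkene, and that gives a fork.

Either way the partners join into a ring of five atoms: C9, N7, O1 and the two alkene carbons. Either way two new bonds form, C3-C6 drops to a single bond, and C9-N7 is drawn as a double bond in the product. On the substituted carbon at carbon path, C9-C3 and O1-C6 form: `CC(C)[C:9]#[N+:7][O-:1].C[C:3](Br)=[CH2:6]>>CC(C)[C:9]1=[N:7][O:1][CH2:6][C@@:3]1(C)Br`. The product, `CC(C)[C:9]1=[N:7][O:1][CH2:6][C@@:3]1(C)Br`, has the carbon with the methyl group and the bromine joined directly to C9, and the methylene joined to oxygen. On the substituted carbon at oxygen path, C9-C6 and O1-C3 form: `CC(C)[C:9]#[N+:7][O-:1].C[C:3](Br)=[CH2:6]>>CC(C)[C:9]1=[N:7][O:1][C@:3](C)(Br)[CH2:6]1`. In the product, `CC(C)[C:9]1=[N:7][O:1][C@:3](C)(Br)[CH2:6]1`, the methyl group and the bromine stand on the ring carbon bound to oxygen, and the methylene lies between that carbon and C9.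

A blind forecast was made from the structures alone. The forecaster reasoned that the methyl group and the lone pairs of the bromine would help C3 take on positive character. The forecaster thought that O1 would attack that carbon. It reasoned that the isopropyl group on C9 would be pressed against the methyl group and the bromine if C9 joined C3. The forecaster judged that the small oxygen would tolerate the substituted carbon, while C9 should go to the open methylene C6. The forecaster argued that both lines of thought pointed the same way. The forecaster expected that the path joining C9 to C6 and O1 to C3 would have the lower barrier, and it guessed a figure for the gap between the two paths.

What follows is electronic energy at ωB97M-V/def2-TZVP on geometries from B3LYP-D3(BJ)/def2-SVP in the gas phase wherever nothing else is named, with each barrier counted from the separated molecules. The blind forecast that the substituted carbon at oxygen path would have the lower barrier holds: the barrier in electronic energy above the separated molecules at ωB97M-V/def2-TZVP//B3LYP-D3(BJ)/def2-SVP in the gas phase on the substituted carbon at carbon path, 16.1 kcal/mol, is higher than that on the substituted carbon at oxygen path, 14.5 kcal/mol. On the size of the separation, the blind forecast of 3.5 kcal/mol for the gap by which the substituted carbon at oxygen path would lie below the other, both barriers taken in electronic energy above the separated molecules at ωB97M-V/def2-TZVP//B3LYP-D3(BJ)/def2-SVP in the gas phase, came out 1.9 kcal/mol too large, which counts as a hit.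

Now to the transition states themselves. By bond order is meant the Wiberg bond order in the IAO basis, at B3LYP-D3(BJ)/def2-SVP. Start with the substituted carbon at carbon path. C9-C3 stands at 31% of its change in bond order at the transition state of the substituted carbon at carbon path, and O1-C6 stands at 28% of its change in bond order. Across the pair, the two forming bonds have made 30% of their change in bond order on average. The other path carries its new bonds on the swapped ends of the alkene. C9-C6 stands at 32% of its change in bond order at the transition state of the substituted carbon at oxygen path, and O1-C3 stands at 19% of its change in bond order. Across that pair, the two forming bonds have made 26% of their change in bond order on average.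

Side by side, the barrier in electronic energy above the separated molecules at ωB97M-V/def2-TZVP//B3LYP-D3(BJ)/def2-SVP in the gas phase of the substituted carbon at carbon path lies 1.6 kcal/mol above that of the substituted carbon at oxygen path. The substituted carbon at oxygen path is favoured over the substituted carbon at carbon path, of the paths computed.

How evenly do the two new bonds move in each transition state? The synchronicity at the transition state of the substituted carbon at carbon path, 0.95, is larger than that at the transition state of the substituted carbon at oxygen path, 0.75. And how far along are they? The mean share of their change in bond order that the two forming bonds have made at the transition state of the substituted carbon at oxygen path, 26%, and that at the transition state of the substituted carbon at carbon path, 30%, are about the same, and the transition state is early in both paths. The two products can be set beside each other as well: the reaction energy in electronic energy between the separate, relaxed molecules of the two sides at ωB97M-V/def2-TZVP//B3LYP-D3(BJ)/def2-SVP in the gas phase on the substituted carbon at oxygen path, -53.3 kcal/mol, is lower than that on the substituted carbon at carbon path, -47.3 kcal/mol. A second pair of barriers completes the comparison: the barrier in electronic energy above the separated molecules at B3LYP-D3(BJ)/def2-SVP in the gas phase on the substituted carbon at oxygen path, 9.7 kcal/mol, is lower than that on the substituted carbon at carbon path, 11.3 kcal/mol.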